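On seeing the structures, the forecaster thought of an epoxide ring being taken apart to leave a carbene next to oxygen. The reaction is `C[C@H:6]1[O:1][C@H:2]1[CH2:3]O>>C[C@@H:6]([O+:1]=[CH-:2])[CH2:3]O`. In the reactant `C[C@H:6]1[O:1][C@H:2]1[CH2:3]O`, O1, C2 and C6 make up a three-membered ring; C6 bears a methyl group and C2 bears the hydroxymethyl carbon C3. In the product `C[C@@H:6]([O+:1]=[CH-:2])[CH2:3]O`, C3 is bonded to C6, and C2 keeps only its hydrogen and O1, drawn with a formal negative charge on C2 and a formal positive charge on O1. Between the two drawings C6-C3 forms, C6-C2 breaks and C2-C3 breaks. The three carbon atoms C2, C3 and C6 are the reacting atoms, and at the transition state they form a ring of three.

The forecaster reasoned that a shift of the hydroxymethyl group would be coupled to the opening of the ring. It reasoned that the electron pair of the ring bond would be left on C2 as a carbene lone pair. The forecaster argued that nothing should push such a step forward, since two carbon-carbon bonds would be given up for one gained. In the forecaster's view the product should be a species of high energy, so that the transition state was expected to look like the product. The forecaster pictured the small ring as largely dismantled there, with C3 expected to be close to its new partner C6. It reasoned that the methyl group on C6 would give only limited support during the migration and that the hydroxyl group on C3 would add almost nothing. From two bonds breaking at one carbon with so little assistance, the forecaster inferred that the barrier should be very high. For the two breaking bonds the forecaster expected a marked stretch at the transition state, with C2-C3 guessed to be the more stretched of the two.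

The energies at B97-D3/def2-mSVP are electronic energies with zero-point energy in the gas phase, each side as the set optimised it: the energies and the saddle point come from the data set of Grambow, Pattanaik and Green, which checked that the motion of the imaginary mode fits the bonds that change and reports no path followed down from the saddle point. Ours, at B3LYP-D3(BJ)/def2-SVP on the set's geometries, are the bond orders (Wiberg, IAO basis), the IAO charges and any energy named at that level.

The geometry of the saddle point is the place to begin. The calculation gives C6-C3 at 1.90 Å and C6-C2 at 1.84 Å and C2-C3 at 2.09 Å at the transition state. These values can be set beside the bonds as they stand on either side of the step: the calculation gives C6-C2 measuring 1.48 Å in the reactant and C2-C3 measuring 1.51 Å, and it gives C6-C3 measuring 1.53 Å in the product. The vibrational analysis of the saddle point gives a single imaginary frequency of 441i cm-1.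

Lengths alone do not say how much bonding remains, and the bond orders address that question. The calculation gives C6-C3 with a bond order of 0.55 at the transition state, C6-C2 with a bond order of 0.40 and C2-C3 with a bond order of 0.31. Expressed as shares of each bond's change: C6-C3 has made 55% of its change in bond order, C6-C2 has made 60% of its change in bond order, and C2-C3 has made 69% of its change in bond order. On the two bonds at C6: C6-C2 and C6-C3 are about equally far along at the transition state. Over the whole set, on average the three forming and breaking bonds stand at 61% of their change in bond order at the transition state, and the calculation gives a synchronicity of 0.93 at the transition state. The bond from oxygen to the carbene carbon appears as O1-C2 with a bond order of 1.00 at the transition state.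

The charge on C2 bears on the formal negative charge drawn there in the product. The calculation gives a charge of 0.05 e on C2 in the reactant and a charge of -0.15 e on C2 at the transition state. For the carbon that receives the migrating group it gives a charge of 0.08 e on C6 in the reactant and a charge of 0.11 e on C6 at the transition state.

The energies come next. The calculation gives a 92.3 kcal/mol barrier above the reactant. For the step as a whole it gives a reaction energy that comes to 36.7 kcal/mol. For the way back it gives a reverse barrier above the product that comes to 55.6 kcal/mol.

The verdicts can now be taken item by item. On the position of the transition state: the blind forecast that the transition state would be late holds: this is a late transition state. On the ring bond: the blind forecast of 2.05 Å for C6-C2 at the transition state was 0.21 Å too long. On the bond to the migrating carbon: the forecast of 2.15 Å for C2-C3 was 0.06 Å too long, which counts as a hit. On the height of the barrier: the blind forecast of 68.0 kcal/mol for the barrier was 24.3 kcal/mol too low.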